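The groups on the reacting atoms can be read from the drawing of the step, `C[C:5]#[N+:3][N-:9]/[C:8](C)=[N:1]/c1ccc(Cl)cc1>>C[c:5]1[n:3][n:9][c:8](C)[n:1]1-c1ccc(Cl)cc1`. C5 carries a methyl group and is triply bonded to N3, which bears the formal positive charge. N9, the neighbour of N3, bears the formal negative charge and is singly bonded to C8. C8 carries the second methyl group and is doubly bonded to N1, and N1 carries the chlorophenyl group. The chain C5, N3, N9, C8, N1 thus has five atoms, with open ends at C5 and N1. The product holds a new ring of five atoms, three nitrogens and two carbons, beside the untouched chlorophenyl ring. C5-N1 forms and closes it. With the new ring written in localised bonds, C5-N3 drops to a double bond, N9-C8 gains double-bond character and C8-N1 drops to a single bond. The formal charges on N3 and N9 are gone in the product. The methyl groups on C5 and C8 and the aryl group on N1 stay on their atoms.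

The step drawn here, read from left to right, is a ring closure of an N-imidoyl nitrile imine to a 4H-1,2,4-triazole.

Left open by the drawing are the height of the barrier, the place of the transition state on the path, and the point at which the new bond has come midway. Barriers are counted from the minimum at the reactant end of the path; unless something else is named they are given in electronic energy, in the gas phase, at B3LYP-D3(BJ)/def2-SVP. Here, by bond order is meant the Wiberg bond order in the IAO basis, by charge the IAO charge.

Where on the path does the transition state lie? The transition state lies at 14% of the stretch of the path in which the bonds change. How do the bond changes stand at that saddle point? Judged by how far the bond changes have come, the transition state is early. The path has a single stage. How high is the barrier? The calculation gives a barrier in electronic energy above the minimum at the reactant end of the path at B3LYP-D3(BJ)/def2-SVP in the gas phase that comes to 5.2 kcal/mol. Beside it stands a barrier in electronic energy above the minimum at the reactant end of the path at ωB97M-V/def2-TZVP//B3LYP-D3(BJ)/def2-SVP in the gas phase that comes to 4.1 kcal/mol.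

The atoms to look at along the path are C5 and N1. At 14% of the stretch of the path in which the bonds change the electronic energy at B3LYP-D3(BJ)/def2-SVP in the gas phase is 5.2 kcal/mol above the minimum at the reactant end of the path, with C5-N1 at 2.47 Å (bond order 0.17). At what point of the path has the change in C5-N1 come midway? C5-N1 is half changed at 55% of the stretch of the path in which the bonds change.

C5-N1 is again the bond to look at. At 99% of the stretch of the path in which the bonds change the electronic energy at B3LYP-D3(BJ)/def2-SVP in the gas phase is 33.1 kcal/mol below the minimum at the reactant end of the path, with C5-N1 at 1.48 Å (bond order 1.10). The point at 99% of that stretch is not the path's end: its energy stands 17.7 kcal/mol above the minimum at the product end of the path. The step has a reaction energy of -50.8 kcal/mol in electronic energy between the minima at the two ends of the path at B3LYP-D3(BJ)/def2-SVP in the gas phase. On the same geometries the more reliable ωB97M-V/def2-TZVP gives this step a reaction energy of -58.0 kcal/mol.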